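Two reactions to keep straight: `Fc1cccc([C@@H:6]2[CH:4]=[CH:3][O:9]2)c1>>Fc1cccc(/[CH:6]=[CH:4]/[CH:3]=[O:9])c1` and `C[Si](C)(C)[C@H:6]1[CH:4]=[CH:3][O:9]1>>C[Si](C)(C)/[CH:6]=[CH:4]/[CH:3]=[O:9]`. The pair shown is made of two reactions of a single class: from left to right as drawn, a four-electron ring opening of a 2H-oxete each time.

Same in both reactions: the four atoms C6, C4, C3 and O9, and what happens to their bonds. On the left-hand side of the 3-fluorophenyl member and of the trimethylsilyl member stands a four-membered ring of three carbons and one oxygen. In that ring O9 is bonded to C3 and to C6, and C3-C4 is the double bond. On the right-hand side of each stands an open chain, with a carbonyl at C3 and O9. O9-C6 breaks. O9-C3 rises to a double bond, C4-C6 rises to a double bond, and C3-C4 drops to a single bond.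

One group is changed from one member to the other: the group on C6. In the 3-fluorophenyl member it is a phenyl ring with fluorine meta to the attachment point; in the trimethylsilyl member it is a silicon with three methyl groups. Each group is bonded directly to C6, on both sides. On the left-hand side C6 is the ring carbon bonded to O9; on the right-hand side it is the chain end opposite O9. The fluorine and the methyl groups stand further off.

What is compared throughout is the electronic reaction energy at B3LYP-D3(BJ)/def2-SVP; which member has the lower, that is the more negative, reaction energy is said only for differences above 1.0 kcal/mol; a reaction energy is, for both members, the difference between the reactant and the product, each at its lowest located minimum, left-hand side subtracted from right-hand side; structures are not part of the comparison: reactants and products are the gas-phase ones in both media. In the gas phase, -33.8 kcal/mol is computed as the reaction energy of the 3-fluorophenyl member, -30.5 kcal/mol as that of the trimethylsilyl member; the two differ by 3.3 kcal/mol, with the 3-fluorophenyl member the lower. Taken in a conductor-like polarizable continuum model of acetonitrile, the reaction energy is -35.8 kcal/mol in the 3-fluorophenyl member's case and -31.9 kcal/mol in the trimethylsilyl member's; the difference comes to 3.9 kcal/mol, and the lower value belongs to the 3-fluorophenyl member. On paper, the trimethylsilyl member's reaction forwards and the 3-fluorophenyl member's backwards add up to an exchange, whose energy is the trimethylsilyl member's reaction energy less the 3-fluorophenyl member's. From the gas phase to the conductor-like model of acetonitrile, -2.0 kcal/mol is the shift of the 3-fluorophenyl member's reaction energy and -1.4 kcal/mol that of the trimethylsilyl member's; the difference between the two changes by 0.6 kcal/mol, from +3.3 kcal/mol to +3.9 kcal/mol. From 264 reactions of this class 368 pairs were formed and counted: signs aside, the median is 1.0 kcal/mol for a reaction energy's shift and 0.6 kcal/mol for a difference's change, and 1.1 kcal/mol bounds the change in eight pairs out of ten; of 303 pairs with a lower member in the gas phase, that member is still the lower in the conductor-like model of acetonitrile in 289, the other one in none, and the call is too close in 14; that count includes this pair. On a further pair from this class, the difference in the gas phase is kept as the estimate in the conductor-like model of acetonitrile, with 1.1 kcal/mol either way covering eight cases out of ten; in 289 of the 303 ranked pairs the lower member stays the same; one reaction energy alone shifts by 1.0 kcal/mol in the median, more than the 0.6 kcal/mol of a difference but short of double; the counts compare one setting with the other and give no verdict on the continuum model. Held against that rule, this pair's difference changes by 0.6 kcal/mol, within the rule's 1.1 kcal/mol; the ranking is the same both times: the 3-fluorophenyl member lies lower in the gas phase and in the conductor-like model of acetonitrile.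

How often such an estimate holds was counted on some computed cases of the class; for further cases it may hold less often.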